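Let us start with what the forecaster had on the board and what it lacked. It saw the structures, the bonds that change, the level and the medium. It saw not one number from the calculation: no length, no charge, no energy. We have the same drawing in front of us, so we write it out: `CC[B:2](CC)[CH2:7]/[CH:3]=[CH:5]/F>>CC[B:2](CC)[C@@H:5](F)[CH:3]=[CH2:7]`

The step drawn here, read from left to right, is a 1,3-borotropic shift of an allylboron compound.

Let us read the two sides slowly. On the left, B2 carries two ethyl groups and is bonded to C7, a methylene carbon. C7 is joined to C3, and C3 is double-bonded to C5, which bears the fluorine. On the right, B2 sits on C5, the fluorine stays on that carbon, and the double bond now joins C3 and C7. The B2-C5 bond forms and the B2-C7 bond breaks. C3-C5 drops to a single bond and C7-C3 rises to a double bond. The two ethyl groups stay on boron throughout.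

Now we follow the forecaster's line of thought. The forecaster pictured a bridged structure at the saddle point, with boron spanning C7 and C5. It reasoned that the empty p orbital on boron would accept electron density from the C3-C5 pi bond, and that the C7 electrons would flow into the new pi bond. The forecaster thought that the fluorine would lower the electron density at C5. That carbon should then be a poorer partner for boron. The forecaster concluded that the transition state would be late. It expected a fluorine penalty on the barrier, on top of what the same shift would cost without fluorine. The forecaster guessed one figure for that barrier. It guessed a length for each bond to boron, and it expected the forming bond to C5 to be somewhat shorter than the breaking bond to C7.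

With that on the board, we turn to the energies. The level is ωB97X-D/def2-TZVP//B3LYP-D3(BJ)/def2-SVP in the gas phase and the energies are given in electronic energy, unless something else is named; a barrier is counted from the reactant at its lowest located minimum. Across the step as a whole, we have a reaction energy in electronic energy between the separate, relaxed molecules of the two sides at ωB97X-D/def2-TZVP//B3LYP-D3(BJ)/def2-SVP in the gas phase that comes to 2.5 kcal/mol. The climb from the left side comes out as a barrier of 16.1 kcal/mol in electronic energy above the reactant at its lowest located minimum at ωB97X-D/def2-TZVP//B3LYP-D3(BJ)/def2-SVP in the gas phase. The blind forecast of 21.0 kcal/mol for the barrier in electronic energy above the reactant at its lowest located minimum at ωB97X-D/def2-TZVP//B3LYP-D3(BJ)/def2-SVP in the gas phase was 4.9 kcal/mol too high.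

Next we look at the geometry, beginning with the bond that boron leaves. There we find B2-C7 measuring 1.59 Å at the reactant end of the path. The optimised structure then has B2-C7 measuring 1.90 Å at the transition state; the forecast of 2.20 Å for B2-C7 was 0.30 Å too long. On the other side of the shift, the new bond shows B2-C5 measuring 1.59 Å at the product end of the path. The saddle point itself has B2-C5 measuring 1.73 Å at the transition state. The forecast of 2.05 Å for B2-C5 was 0.32 Å too long.

Lengths are one measure, and we want a second one for the same structure. Bond orders are Wiberg bond orders in the IAO basis and charges are IAO charges, at B3LYP-D3(BJ)/def2-SVP. The two bonds to boron appear as B2-C5 with a bond order of 0.66 at the transition state and B2-C7 with a bond order of 0.53. Along the carbon chain we read C7-C3 with a bond order of 1.35 and C3-C5 with a bond order of 1.18.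

Let us also write the charges side by side, atom by atom. Boron has 0.34 e on B2 at the reactant end of the path and 0.16 e on B2 at the transition state. The methylene carbon has -0.37 e on C7 at the reactant end of the path and -0.30 e on C7 at the transition state. The fluorine-bearing carbon has 0.14 e on C5 at the reactant end of the path and 0.11 e on C5 at the transition state.

What remains is the shape of the path and the position of the saddle point on it. Along the path the bonds change in one stage. For the bond that boron makes, B2-C5 stands at 69% of its change in bond order at the transition state. For the bond that boron leaves, B2-C7 stands at 47% of its change in bond order. At the transition state, B2-C7 is less advanced than B2-C5. On average the two forming and breaking bonds stand at 58% of their change in bond order at the transition state. So where on the path does the saddle point lie? The blind forecast that the transition state would be late does not hold: the saddle point is central.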